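`CC(=O)N(C)[CH2:3][CH2:5][Se@@:6](C)=[O:2]`

The bonds to be made and broken, H3-O2 on the one side, H3-C3 and C5-Se6 on the other, stand in the labelled reaction `CC(=O)N(C)[CH2:3][CH2:5][Se@@:6](C)=[O:2]>>CC(=O)N(C)[CH:3]=[CH2:5].C[Se:6][OH:2]`. The step drawn here, read from left to right, is a selenoxide syn elimination. The reactant is a single neutral molecule with two ends. At one end stands a tertiary amide: its nitrogen carries an acetyl group, a methyl group and the carbon C3. At the other end stands the selenium atom Se6, which carries a methyl group, the carbon C5 and the oxygen O2, drawn with a double bond. The drawing gives Se6 a defined configuration. A two-carbon link, C3 joined to C5, connects the two ends. Both link carbons are methylene carbons as drawn: C3 bears the nitrogen, C5 and two hydrogens, one of them H3, while C5 bears C3, Se6 and two hydrogens. The path along the chain from C3 to O2 runs through C5 and Se6. The acetyl group and both methyl groups stand outside the changing bonds. H3-C3 breaks and H3-O2 forms. C5-Se6 breaks. C3-C5 rises to a double bond, and Se6-O2 drops to a single bond. One molecule becomes two. The amide now ends in a vinyl group on its nitrogen: C3 bears the nitrogen, one hydrogen and the double bond to C5, and C5 is a methylene end. The second product is a small molecule in which Se6 bears its methyl group and O2, and O2 bears the former H3. Geometries from B3LYP-D3(BJ)/def2-SVP; on them electronic energies in the gas phase, barriers from the reactant at its lowest located minimum. From M06-2X/def2-TZVP to ωB97M-V/def2-TZVP this step's barrier goes from 23.7 kcal/mol to 24.9 kcal/mol: by +1.2 kcal/mol. The class's own record, 57 steps computed alike: a median move of +0.8 kcal/mol, eight of ten from +0.4 kcal/mol to +1.1 kcal/mol: this step lies over the upper end of that span. Add the class's median to a barrier at M06-2X/def2-TZVP: in eight of ten or more of these steps the sum lay within 0.4 kcal/mol of the barrier at ωB97M-V/def2-TZVP; on a next step of the class allow for as much. On this step itself 23.7 kcal/mol with the median added gives 24.5 kcal/mol, 0.4 kcal/mol from the 24.9 kcal/mol at ωB97M-V/def2-TZVP: within that allowance; that allowance is the span's longer side: a step can lie beyond the nearer end of the span and within the allowance; without the median added the miss is 1.2 kcal/mol; this step is one of the 57 steps counted.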